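Exam question: how does the step `O=C(C(F)F)[N:3]=[S@@:7](c1ccccc1)[CH2:4][CH3:8]>>[CH2:8]=[CH2:4].O=C(C(F)F)[NH:3][S:7]c1ccccc1` run, where does its transition state lie, and how high is its barrier?

S7 carries a phenyl ring, N3 and the ethyl group, which is bound through C4. N3 in turn carries a difluoroacetyl group. C4 is the methylene carbon on sulfur, C8 is the methyl carbon next to it, and H8 is one of the hydrogens on C8. As drawn, H8-N3 forms, H8-C8 and C4-S7 break, N3-S7 drops to a single bond, and C8-C4 rises to a double bond.

As drawn, from left to right, this step is a syn elimination of a sulfilimine over five centres, the nitrogen taking the beta hydrogen, giving an alkene and a sulfenamide.

From these structures one would expect N3 to act as an internal base on H8. The forecaster reasoned that the difluoroacetyl group would make N3 a weak base and the hydrogen transfer harder. The hydrogens on C8 should be unactivated, and the emerging alkene should gain nothing from substituents. The forecaster concluded that these features would raise the barrier. The forecaster thought the carbon-hydrogen stretch would be cheaper to begin than scission of the carbon-sulfur bond. It argued that H8-C8 should change before C4-S7. The forecaster reasoned that N3 would have to bind H8 fairly far before the sulfur could leave. It concluded that the transition state would be late. It expected a single saddle point with no intermediate and a path in one stage.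

Turning to the calculation, the setting, unless another is named: electronic energy, B3LYP-D3(BJ)/def2-SVP, the gas phase, with a barrier measured from the minimum at the reactant end of the path. Here bond orders are Wiberg bond orders in the IAO basis.

The atoms to watch are H8, C8, N3 and S7, and at 2% of the stretch of the path in which the bonds change, the electronic energy at B3LYP-D3(BJ)/def2-SVP in the gas phase is 9.7 kcal/mol above the minimum at the reactant end of the path, with H8-N3 at 2.03 Å (bond order 0.04), H8-C8 at 1.10 Å (0.90), C4-S7 at 1.91 Å (0.87).

Where does the transition state lie? The transition state lies at 58% of the stretch of the path in which the bonds change.

Back at H8 and S7, at 58% of the stretch of the path in which the bonds change, the electronic energy at B3LYP-D3(BJ)/def2-SVP in the gas phase is 22.0 kcal/mol above the minimum at the reactant end of the path, with H8-N3 at 1.44 Å (bond order 0.34), H8-C8 at 1.27 Å (0.55), C4-S7 at 2.40 Å (0.45).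

At 58% of that stretch the path is not yet at its end: the energy there lies 30.4 kcal/mol above the minimum at the product end of the path.

The step has a -8.4 kcal/mol reaction energy at B3LYP-D3(BJ)/def2-SVP in the gas phase, in electronic energy, between the minima at the two ends of the path.

Do H8-C8 and H8-N3 change together or one after the other? Along the path H8-C8 and H8-N3 change together.

On the sequence of the two breaking bonds, the blind forecast that H8-C8 would change before C4-S7 along the path has the numbers leaning against it: they put C4-S7 ahead at the transition state, though not by enough on every measure for a firm call.

As for the position of the saddle point, the blind forecast that the transition state would be late does not hold: judged by how far the bond changes have come at the transition state, 45% on average (under 40% early, over 60% late), the transition state is central; the per cent of the stretch says where it lies on the way, which is another measure.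

The blind forecast that the path would run in one stage holds: the path runs in one stage.

How high is the barrier? The calculation gives a 33.5 kcal/mol barrier at ωB97M-V/def2-TZVP//B3LYP-D3(BJ)/def2-SVP in the gas phase, in electronic energy, above the minimum at the reactant end of the path.

The path itself has a 22.0 kcal/mol barrier at B3LYP-D3(BJ)/def2-SVP in the gas phase, in electronic energy, above the minimum at the reactant end of the path.

The blind forecast of 32.0 kcal/mol for the barrier in electronic energy above the minimum at the reactant end of the path at B3LYP-D3(BJ)/def2-SVP in the gas phase came out 10.0 kcal/mol too high. A basis as small as def2-SVP describes oxidised sulfur poorly. With the geometries unchanged, a better level, ωB97M-V/def2-TZVP, gives this step a reaction energy of -1.2 kcal/mol.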